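Which bonds change in this reaction, and what sits at the atoms that take part?

Start with the drawing, which has the reacting atoms labelled: `N#Cc1cccc([C@@H:6]2[CH:4]=[CH:7][O:2]2)c1>>N#Cc1cccc(/[CH:6]=[CH:4]\[CH:7]=[O:2])c1`.

As drawn, from left to right, this step is a four-electron ring opening of a 2H-oxete.

The reactant holds a four-membered ring made of one oxygen and three carbons. Read round it from the saturated carbon: C6 is bonded to C4, C4 is bonded to C7 by the ring's double bond, C7 is bonded to O2, and O2 closes the ring back to C6. C6 bears one hydrogen and a benzene ring, and the drawing fixes its configuration. It is the one ring carbon with a substituent other than hydrogen. C4 and C7 each bear one hydrogen, and O2 has its two ring bonds and carries no substituent. The benzene ring has a cyano group in the meta position to its link with C6, with one ring carbon between the two substituted positions. No reacting atom bears the cyano group directly.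

Four bonds among these atoms change. O2-C6 breaks, and it is the one bond that is lost, which leaves the ring open. C7-C4 drops to a single bond. C4-C6 rises to a double bond. O2-C7 rises to a double bond. The hydrogens stay on their carbons, and the benzene ring and its cyano group are drawn the same on both sides.

What is new in the product is an aldehyde at C7, bearing O2 and its hydrogen, and an alkene between C6 and C4, drawn with the benzene ring and C7 on the same side.

Both barriers count from the reactant at its lowest located minimum, at B3LYP-D3(BJ)/def2-SVP, with geometries and harmonic frequencies of that level, as an ideal gas at 298.15 K and 1 atm; in this class one molecule passes through the saddle point. From electronic to Gibbs free energy a barrier adds three changes: zero-point energy, thermal enthalpy, and entropy times minus the temperature. This reaction's barrier: 24.9 kcal/mol in electronic energy, 23.5 kcal/mol in free energy; the correction is -1.4 kcal/mol. 212 reactions counted for the class: a median correction of -1.9 kcal/mol, four in five between -2.6 kcal/mol and -1.0 kcal/mol; here it lies inside that range. Among these reactions a correction of -1.9 kcal/mol brought the electronic barrier to the one in free energy, within a margin of 0.9 kcal/mol, in at least four cases in five. Here: 23.0 kcal/mol with the median correction, 23.5 kcal/mol by the calculation: 0.5 kcal/mol apart, inside the margin.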